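Which groups sit on the reacting atoms? In `C[C:5](C)=[S+:1][O-:9].O=C/[CH:4]=[CH:8]/C(F)(F)F>>C[C:5]1(C)[S:1][O:9][C@H:8](C(F)(F)F)[C@H:4]1C=O`, C5 carries two methyl groups and a double bond to S1, and S1 carries O9. C4 and C8 are the alkene carbons, each with one hydrogen: C4 bears the formyl group, C8 bears the trifluoromethyl group, and the two groups are drawn trans across the double bond.

As drawn, from left to right, this step is a 1,3-dipolar cycloaddition of a sulfine (a thiocarbonyl oxide) to an alkene.

What are the molecules on the left? The sulfine is drawn with a formal positive charge on S1 and a formal negative charge on O9, and the molecule as a whole is neutral. Its partner is an unsaturated aldehyde.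

What stands on the right? There is one molecule, drawn without formal charges: a saturated five-membered ring of C5, S1, O9, C8 and C4, in that order.

Which bonds are new, and which are gone? Two bonds form, C5-C4 and O9-C8. C5-S1 drops to a single bond, and so does C4-C8.

What is new at C4 and C8? Each is drawn as a stereocentre in the product: C4 bears hydrogen, the formyl group, C5 and C8, while C8 bears hydrogen, the trifluoromethyl group, O9 and C4.

By reaction energy is meant the difference between the separate, relaxed molecules of the two sides; the geometries come from B3LYP-D3(BJ)/def2-SVP and stay the same at both levels; the energies are electronic, in the gas phase.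

At B3LYP-D3(BJ)/def2-SVP this step's reaction energy is -37.1 kcal/mol; at B3LYP-D3(BJ)/def2-TZVP it is -18.2 kcal/mol, a shift of +18.9 kcal/mol.

In this class, with 512 steps counted, the median shift is +18.3 kcal/mol and eight of ten fall between +17.3 kcal/mol and +19.8 kcal/mol; this step, one of those counted, lies inside that span.

For a further step in this class, the estimate of the reaction energy at B3LYP-D3(BJ)/def2-TZVP is the value at B3LYP-D3(BJ)/def2-SVP plus 18.3 kcal/mol, usually to within 1.5 kcal/mol (how far the span above reaches from its median); such a margin covers the move from one level to the other and says nothing of the error left at the second.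

This step by the rule: -37.1 kcal/mol plus 18.3 kcal/mol comes to -18.8 kcal/mol, against -18.2 kcal/mol at B3LYP-D3(BJ)/def2-TZVP; 0.6 kcal/mol apart, inside the margin.

How often such an estimate holds was counted on some computed cases of the class; for further cases it may hold less often.

On the same geometries the more reliable ωB97M-V/def2-TZVP gives this step a reaction energy of -30.2 kcal/mol.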